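`C[C:1](=[O:3])[N:2](C(F)F)[Si:4](C)(C)C`

Look at the left-hand structure before anything else. C1 carries a methyl group and a double bond to O3, and it is joined to N2. What else is on N2? A difluoromethyl group and the silicon Si4, which in turn bears three methyl groups. Here is the reaction as drawn: `C[C:1](=[O:3])[N:2](C(F)F)[Si:4](C)(C)C>>C/[C:1]([O:3][Si:4](C)(C)C)=[N:2]\C(F)F`. What has changed on the right? Si4 is now bonded to O3, and the difluoromethyl group is still on N2.

As drawn, from left to right, this step is a 1,3-shift of a silyl group from nitrogen to oxygen.

Which bonds does that touch? The Si4-O3 bond forms and the Si4-N2 bond breaks. N2-C1 rises to a double bond, and C1-O3 drops to a single bond. All four changes belong to the same step.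

The saddle point and the minima on both sides were optimised at B3LYP-D3(BJ)/def2-SVP, and every other level you meet today is a single point on those geometries. Three things are open, then. How high is the barrier? What separates the two sides in energy? And how far does each number differ from level to level?

The level is B3LYP-D3(BJ)/def2-SVP in the gas phase and the energies are given in electronic energy, unless something else is named; a barrier is counted from the reactant at its lowest located minimum. The calculation gives a barrier of 18.3 kcal/mol in electronic energy above the reactant at its lowest located minimum at B3LYP-D3(BJ)/def2-SVP in the gas phase. And the two sides? For them you get a reaction energy of 3.5 kcal/mol in electronic energy between the separate, relaxed molecules of the two sides at B3LYP-D3(BJ)/def2-SVP in the gas phase.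

Now turn to M06-2X/6-311+G(d,p). What becomes of the barrier? Here you find a barrier of 19.6 kcal/mol in electronic energy above the reactant at its lowest located minimum at M06-2X/6-311+G(d,p)//B3LYP-D3(BJ)/def2-SVP in the gas phase. The two sides are separated by a reaction energy of 2.6 kcal/mol in electronic energy between the separate, relaxed molecules of the two sides at M06-2X/6-311+G(d,p)//B3LYP-D3(BJ)/def2-SVP in the gas phase. How large is the shift in the barrier? In electronic energy in the gas phase, the change from B3LYP-D3(BJ)/def2-SVP to M06-2X/6-311+G(d,p)//B3LYP-D3(BJ)/def2-SVP raises the barrier, counted from the reactant at its lowest located minimum, by 1.3 kcal/mol.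

Take PBE0-D3(BJ)/def2-SVP next, and ask the same questions of it. For the barrier, you now read a barrier of 17.2 kcal/mol in electronic energy above the reactant at its lowest located minimum at PBE0-D3(BJ)/def2-SVP//B3LYP-D3(BJ)/def2-SVP in the gas phase. The two sides stand apart by a reaction energy of 4.6 kcal/mol in electronic energy between the separate, relaxed molecules of the two sides at PBE0-D3(BJ)/def2-SVP//B3LYP-D3(BJ)/def2-SVP in the gas phase. And the shift this time? In electronic energy in the gas phase, the change from B3LYP-D3(BJ)/def2-SVP to PBE0-D3(BJ)/def2-SVP//B3LYP-D3(BJ)/def2-SVP lowers the barrier, counted from the reactant at its lowest located minimum, by 1.1 kcal/mol.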